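How high is the barrier of this rearrangement, and how does a forecast from the structures alone compare with the calculation?

Let us start with what the forecaster had in front of it. It could see the structures and the bonds that change, and it could see no number from the calculation. This is the step as drawn: `O=[N+]([O-])c1cccc(/[CH:4]=[CH:6]\[CH2:7][O:2][C:1](C(F)(F)F)=[NH:9])c1>>O=[N+]([O-])c1cccc([C@H:4]([NH:9][C:1](C(F)(F)F)=[O:2])[CH:6]=[CH2:7])c1`. As drawn, from left to right, this step is a [3,3]-sigmatropic rearrangement of an allylic imidate to an amide (the Overman type).

Now read the left side slowly. C1 carries the trifluoromethyl group, is double-bonded to N9 and is singly bonded to O2. O2 is joined to C7, C7 is joined to C6, and C6 is double-bonded to C4, which carries the aryl ring with its nitro group. To reach the right side, N9-C4 forms and O2-C7 breaks. C1-O2 rises to a double bond and N9-C1 drops to a single bond. At the other end of the chain, C7-C6 rises to a double bond and C6-C4 drops to a single bond.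

From there the forecaster began to reason. The forecaster reasoned that the aryl ring at C4 could stabilize positive charge there, and that the nitro group would blunt this help. It thought the trifluoromethyl group would make N9 a weaker nucleophile and O2 a better leaving partner, and that these effects would roughly cancel. The forecaster inferred its barrier from these opposing effects. The forecaster pictured a polarized transition state with both partial bonds long. It expected N9-C4 to be the longer partial bond and O2-C7 the shorter one. It judged that bond breaking and forming would be roughly balanced, so the transition state should sit centrally between reactant and product.

Now we can go through the calculation, and energy comes first. Energies are given in electronic energy at ωB97M-V/def2-TZVP//B3LYP-D3(BJ)/def2-SVP in the gas phase, unless something else is named, and a barrier is counted from the reactant at its lowest located minimum. For the climb from the reactant, the calculation gives a barrier of 39.7 kcal/mol in electronic energy above the reactant at its lowest located minimum at ωB97M-V/def2-TZVP//B3LYP-D3(BJ)/def2-SVP in the gas phase. The blind forecast of 27.0 kcal/mol for the barrier in electronic energy above the reactant at its lowest located minimum at ωB97M-V/def2-TZVP//B3LYP-D3(BJ)/def2-SVP in the gas phase was 12.7 kcal/mol too low. Across the whole step, the two sides differ by a reaction energy of -14.9 kcal/mol in electronic energy between the separate, relaxed molecules of the two sides at ωB97M-V/def2-TZVP//B3LYP-D3(BJ)/def2-SVP in the gas phase.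

Next, let us look at the saddle point itself. The six reacting atoms form a ring in the chair shape. The motion across the saddle point has a single imaginary frequency of 365i cm-1. Of the stretching of the two forming and breaking bonds in the imaginary mode, O2-C7 makes up 53%.

Take the breaking bond on its own. The path starts with O2-C7 at 1.45 Å at the reactant end of the path. The saddle point shows O2-C7 at 2.07 Å at the transition state. The forecast of 2.05 Å for O2-C7 was 0.02 Å too short, which counts as a hit.

The new bond deserves the same care. The path ends with N9-C4 at 1.46 Å at the product end of the path. The saddle point has N9-C4 at 2.26 Å at the transition state. The forecast of 2.25 Å for N9-C4 was 0.01 Å too short, which counts as a hit.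

Lengths are one measure, and bond orders are another. By bond order is meant the Wiberg bond order in the IAO basis, by charge the IAO charge, at B3LYP-D3(BJ)/def2-SVP. The oxygen end of the ring shows a bond order of 1.43 for C1-O2 at the transition state, beside a bond order of 1.53 for N9-C1. The carbon chain shows a bond order of 1.49 for C7-C6, beside a bond order of 1.42 for C6-C4. For the two bonds that form and break, O2-C7 stands at 66% of its change in bond order, and N9-C4 stands at 29% of its change in bond order. By this measure, bond breaking and forming are less balanced than the forecaster expected, with breaking ahead. As for the sequence, along the path O2-C7 changes before N9-C4, and the path has a single stage. The two forming and breaking bonds have made 47% of their change in bond order on average at the transition state.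

Where, then, does the transition state stand on the path? The blind forecast that the transition state would be central holds: the transition state is central.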